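Two small molecules are drawn, and each has its reacting atoms in plain view. In `[CH2:4]=[S+:6][O-:5]` the methylene carbon C4 bears two hydrogens and is doubly bonded to S6, which in turn carries O5; the formal positive charge stands on S6 and the formal negative charge on O5. The three atoms C4, S6 and O5 thus make a chain with a carbon at one end and an oxygen at the other. In `Fc1c(F)c(F)c([C:1]#[CH:8])c(F)c1F` the triple bond joins C1 and C8. C1 carries a benzene ring with five fluorine atoms, while C8 carries a hydrogen. The two ends of the triple bond differ, and so do the two ends of the chain.

Two orientations are open. On the path called substituted carbon at carbon, C4-C1 and O5-C8 form, and the product is `Fc1c(F)c(F)c([C:1]2=[CH:8][O:5][S:6][CH2:4]2)c(F)c1F`. On the path called substituted carbon at oxygen, C4-C8 and O5-C1 form, and the product is `Fc1c(F)c(F)c([C:1]2=[CH:8][CH2:4][S:6][O:5]2)c(F)c1F`. Each path makes two new bonds and closes a five-membered ring of C1, C8, C4, S6 and O5. In both products C4-S6 drops to a single bond, and the triple bond between C1 and C8 is a double bond in the ring. O5 ends up bonded to C8 on one path and to C1 on the other, with S6 between O5 and C4 on both.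

Which orientation should the structures favour? The forecaster argued from the frontier orbitals of the two molecules. The forecaster reasoned that C4 would be the nucleophilic end of the dipole and O5 its harder end. The forecaster reasoned that the fluorinated ring would make the alkyne electron-poor, with the larger lobe of its empty orbital on C8. The forecaster expected that the best orbital match would join C4 to C8 and leave O5 to close onto C1. The forecaster thought that the aryl carbon would sit more easily beside the small oxygen end than beside the methylene end. The forecaster expected that the substituted carbon at oxygen path would have the lower barrier, and it guessed a definite size for the gap.

Unless something else is named, an energy here is an electronic energy at ωB97M-V/def2-TZVP on geometries from B3LYP-D3(BJ)/def2-SVP in the gas phase, and a barrier is counted from the separated molecules. The blind forecast that the substituted carbon at oxygen path would have the lower barrier holds: the barrier in electronic energy above the separated molecules at ωB97M-V/def2-TZVP//B3LYP-D3(BJ)/def2-SVP in the gas phase on the substituted carbon at oxygen path, 19.7 kcal/mol, is lower than that on the substituted carbon at carbon path, 22.7 kcal/mol. As for the size of the separation, the blind forecast of 3.0 kcal/mol for the gap by which the substituted carbon at oxygen path would lie below the other, both barriers taken in electronic energy above the separated molecules at ωB97M-V/def2-TZVP//B3LYP-D3(BJ)/def2-SVP in the gas phase, came out exactly right, which counts as a hit.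

Now to the saddle points, where the reacting atoms form a ring of five atoms on both paths. By bond order is meant the Wiberg bond order in the IAO basis, at B3LYP-D3(BJ)/def2-SVP. The path that joins the substituted carbon to the methylene carbon comes first. Its optimised structure has C4-C1 at 2.34 Å and O5-C8 at 2.01 Å at the transition state of the substituted carbon at carbon path. On average the two forming bonds stand at 30% of their change in bond order, and at the transition state of the substituted carbon at carbon path, O5-C8 and C4-C1 are about equally far along. Its saddle point also has a synchronicity of 0.96 at the transition state of the substituted carbon at carbon path.

The other path joins the substituted carbon to the oxygen. Here the calculation finds C4-C8 at 2.04 Å and O5-C1 at 2.65 Å at the transition state of the substituted carbon at oxygen path. On average the two forming bonds stand at 28% of their change in bond order, and at the transition state of the substituted carbon at oxygen path, O5-C1 is less advanced than C4-C8. Its saddle point carries a synchronicity of 0.51 at the transition state of the substituted carbon at oxygen path.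

With both saddle points in view, the barrier in electronic energy above the separated molecules at ωB97M-V/def2-TZVP//B3LYP-D3(BJ)/def2-SVP in the gas phase of the substituted carbon at oxygen path lies 3.0 kcal/mol below that of the substituted carbon at carbon path. The substituted carbon at oxygen path is favoured over the substituted carbon at carbon path, of the paths computed.

What sets the two saddle points apart? How far have the forming bonds come overall? The mean share of their change in bond order that the two forming bonds have made at the transition state of the substituted carbon at carbon path, 30%, and that at the transition state of the substituted carbon at oxygen path, 28%, are about the same. On the place of the saddle point along the path, the transition state is early in both paths. And how evenly do the two forming bonds share the change? The synchronicity at the transition state of the substituted carbon at oxygen path, 0.51, is smaller than that at the transition state of the substituted carbon at carbon path, 0.96. For the two ring products, the reaction energy in electronic energy between the separate, relaxed molecules of the two sides at ωB97M-V/def2-TZVP//B3LYP-D3(BJ)/def2-SVP in the gas phase on the substituted carbon at carbon path, -52.4 kcal/mol, and that on the substituted carbon at oxygen path, -51.4 kcal/mol, are about the same. On the barriers once more, the barrier in electronic energy above the separated molecules at B3LYP-D3(BJ)/def2-SVP in the gas phase on the substituted carbon at oxygen path, 8.5 kcal/mol, is lower than that on the substituted carbon at carbon path, 12.1 kcal/mol.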